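The question is which bonds change between the labelled atoms in the reaction `C[Si:7](C)(C)[C:8](C1CCC1)=[O:3]>>C[Si:7](C)(C)[O:3][C:8]C1CCC1`, how far the barrier of this step is corrected, and what margin a further reaction of the class needs.

Carbon C8 of the reactant `C[Si:7](C)(C)[C:8](=[O:3])C1CCC1` carries a trimethylsilyl group through Si7, a cyclobutyl group and a doubly bonded O3. As drawn, from left to right, this step is a 1,2-shift of silicon from carbon to oxygen in an acylsilane.

C8 is the carbonyl carbon, with three neighbours: Si7, O3 and one carbon of the ring. Si7 has four neighbours, the three methyl groups and C8. O3 has C8 as its single neighbour and carries no further group. The ring has four carbon atoms; the ring carbon attached to C8 bears one hydrogen, and the other three ring carbons are methylene groups. One molecule stands on the left and one on the right, and both are built from the same atoms.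

Three bonds change, all among Si7, C8 and O3. Si7-O3 forms. Si7-C8 breaks. C8-O3 drops to a single bond. The three methyl groups stay on Si7, the ring stays whole and stays on C8, and every hydrogen stays on its carbon.

What is new in the product `C[Si:7](C)(C)[O:3][C:8]C1CCC1` is the silicon-oxygen bond. O3 now bears silicon and C8, through two single bonds, and Si7 has O3 as its fourth neighbour. C8 now bears two groups, O3 and the cyclobutyl ring, and is a carbene carbon.

In this class one molecule passes through the saddle point; level, geometries and harmonic frequencies: B3LYP-D3(BJ)/def2-SVP, gas phase; both barriers count from the reactant at its lowest located minimum. The energy that vibrations keep at absolute zero, the zero-point energy, differs between starting point and saddle point: that difference is added. A correction of -1.0 kcal/mol leads from 37.2 kcal/mol in electronic energy to 36.2 kcal/mol with zero-point energy. Four in five of 81 counted reactions of the class show a correction from -1.1 kcal/mol to -0.4 kcal/mol, median -0.7 kcal/mol. Among these reactions a correction of -0.7 kcal/mol brought the electronic barrier to the one with zero-point energy, within a margin of 0.4 kcal/mol, in at least four cases in five. For this reaction the median correction gives 36.5 kcal/mol, the computed barrier 36.2 kcal/mol: a gap of 0.3 kcal/mol, inside the margin. On the same geometries the more reliable ωB97M-V/def2-TZVP gives this step an electronic barrier of 30.1 kcal/mol.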